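`N#CC[N:3]=[N+:5]=[N-:9].CS(=O)(=O)[C:7](C)=[CH2:1]`

Let us start with the ring of five atoms in which everything happens: C1, C7, N3, N5, N9. Three of them come from the azide `N#CC[N:3]=[N+:5]=[N-:9]`, where N3 carries the cyanomethyl group, N5 is the central nitrogen with the formal positive charge, and N9 is the terminal nitrogen with the formal negative charge. The other two come from the alkene `CS(=O)(=O)[C:7](C)=[CH2:1]`, where C7 bears both a methyl group and the methylsulfonyl group, and C1 is the unsubstituted methylene end.

We draw the product next to them, `CS(=O)(=O)[C@:7]1(C)[N:3](CC#N)[N:5]=[N:9][CH2:1]1`, and read off what has to happen. N3-C7 forms, and N9-C1 forms. C7-C1 drops to a single bond, and N3-N5 drops to a single bond. What remains between N5 and N9 in the drawing is a double bond inside the new ring. C7 ends up with four different neighbours, a stereocentre, holding the sulfonyl group, the methyl group, N3 and C1.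

So we write our questions on the board. Where along the path does the transition state lie? How long are the two new bonds there? Do all these changes happen in a single sweep, or does the path pause somewhere? And how high is the climb?

Two conventions go up in the corner of the board. For the bonds, the bond orders are of Wiberg's kind, in the IAO basis. For the energies, the level is B3LYP-D3(BJ)/def2-SVP in the gas phase and the energies are given in electronic energy, unless something else is named; a barrier is counted from the complex of the two partners.

Now we walk the path from the reactant end and keep our eyes on the two gaps, the one between N3 and C7 and the one between N9 and C1. At the very start of the region of interest, 1% into the stretch of the path in which the bonds change, the electronic energy at B3LYP-D3(BJ)/def2-SVP in the gas phase stands at 7.4 kcal/mol above the complex of the two partners; N3-C7 is 2.54 Å long (bond order 0.05), N9-C1 is 2.61 Å long (0.06).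

Next we move on toward the top of the profile, watching the same two distances and their bond orders. The place to look is just past the crest, and there, 51% into that stretch the energy stands at 17.0 kcal/mol; N3-C7 is 2.11 Å long (bond order 0.36), N9-C1 is 2.02 Å long (0.46).

That brings us to the crest itself. Where is it? In the calculation, the transition state comes at 47% of the stretch of the path in which the bonds change. As for its character, judged by how far the bond changes have come, the transition state is early.

What about each new bond taken by itself? For the bond at the substituted carbon, N3-C7 reaches half of its change at 61% of the stretch of the path in which the bonds change. For the bond at the methylene end, N9-C1 reaches half of its change at 53% of that stretch.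

Is there any pause on the way, any plateau between the closing of the two gaps? On this the computed path is plain: along the path the bonds change in one stage.

The last question on the board is the height. The path we have just walked has a barrier in electronic energy above the complex of the two partners at B3LYP-D3(BJ)/def2-SVP in the gas phase that comes to 17.2 kcal/mol. On the same geometries, the second treatment of the energy yields a barrier in electronic energy above the complex of the two partners at ωB97M-V/def2-TZVP//B3LYP-D3(BJ)/def2-SVP in the gas phase that comes to 21.8 kcal/mol.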